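Reading the reacting atoms off the drawing: `CC[C@@H]1[C@@H](C=O)[C@@H:4]2[CH:5]=[N:9][C@H:7]1[N:3]=[N:2]2>>CC[C@@H]1[C@@H](C=O)[CH:4]=[CH:5][N:9]=[CH:7]1.[N:2]#[N:3]`. C4 is joined to N2, to C5 and to the ring carbon that bears the formyl group. C7 is joined to N3, to N9 and to the ring carbon that bears the ethyl group. N2 and N3 form a two-atom bridge with a double bond between them, and C5 and N9 form the other two-atom bridge, also with a double bond. C4-N2 and N3-C7 break, and N2 and N3 leave as dinitrogen. In the six-membered ring left behind, C4-C5 rises to a double bond, C7-N9 rises to a double bond and N9-C5 drops to a single bond; in the departing dinitrogen, N2-N3 rises to a triple bond.

The step drawn here, read from left to right, is a retro-Diels-Alder loss of dinitrogen from the bicyclic adduct of an azine and an alkene.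

The forecaster reasoned that no new bond would form between the fragments, so the path should run in a single stage. It reasoned, mistakenly, that the lone pair on N9 would feed into the empty orbital developing at C7, which should lower the cost of cleaving N3-C7; in fact that lone pair lies in the plane of the imine, and it is the N9-C5 π bond that lines up with the developing orbital. On the forecaster's premise, C4 should gain less, with only an incipient double bond to C5 at that end. So the forecaster expected N3-C7 to lengthen first and C4-N2 to follow. The forecaster argued that losing dinitrogen would make the step strongly downhill, so the transition state should be central with the breaking bonds moderately stretched. The forecaster judged, from its earlier mistaken premise, that the lone pair on N9 would also help the barrier, and it guessed a figure for the climb from that.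

Now the calculation. Here the level is B3LYP-D3(BJ)/def2-SVP in the gas phase, energies are told in electronic energy and a barrier is measured from the minimum at the reactant end of the path, save where something else is named. The bond orders are of Wiberg's kind, in the IAO basis.

Shape of the profile: the blind forecast that the path would run in one stage holds: the path has a single stage.

The atoms to watch are C4, N2, N3 and C7: once 4% of the stretch of the path in which the bonds change lies behind, the electronic energy at B3LYP-D3(BJ)/def2-SVP in the gas phase has come to 2.3 kcal/mol above the minimum at the reactant end of the path; C4-N2 measures 1.62 Å (bond order 0.84), N3-C7 measures 1.58 Å (0.86).

Where does the transition state lie? The transition state lies at 27% of the stretch of the path in which the bonds change. The blind forecast that the transition state would be central does not hold: early or late is judged here by the bond orders: on average the two breaking bonds have come 38% of their way at the transition state (early under 40%, late over 60%), which makes it early; the place on the way, in per cent of the stretch, is a second measure.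

How high is the saddle? The climb comes out as a 10.8 kcal/mol barrier at ωB97M-V/def2-TZVP//B3LYP-D3(BJ)/def2-SVP in the gas phase, in electronic energy, above the minimum at the reactant end of the path, beside a 7.5 kcal/mol barrier at B3LYP-D3(BJ)/def2-SVP in the gas phase, in electronic energy, above the minimum at the reactant end of the path. The blind forecast of 23.0 kcal/mol for the barrier in electronic energy above the minimum at the reactant end of the path at B3LYP-D3(BJ)/def2-SVP in the gas phase came out 15.5 kcal/mol too high.

Which of C4-N2 and N3-C7 moves first? The blind forecast that N3-C7 would change before C4-N2 along the path stays open: the calculation does not settle it.

Then the same two bonds, C4-N2 and N3-C7: once 73% of the stretch of the path in which the bonds change lies behind, the electronic energy at B3LYP-D3(BJ)/def2-SVP in the gas phase has come to 12.0 kcal/mol below the minimum at the reactant end of the path; C4-N2 measures 2.34 Å (bond order 0.11), N3-C7 measures 2.24 Å (0.12).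

The path goes on beyond the point at 73% of that stretch: the energy there is still 20.6 kcal/mol above the minimum at the product end of the path. The calculation gives a -32.6 kcal/mol reaction energy at B3LYP-D3(BJ)/def2-SVP in the gas phase, in electronic energy, between the minima at the two ends of the path.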